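Bonds first, the ones that form and the one that breaks, straight off the drawing: `[Rh+2:2]<-1<-2<-3<-4(<-[n:5]5c(c([NH:3]C=O)c(nc5CC)NCc5ccc(cc5)OC)-c5[cH:4]cc[o:6]5)(<-[cH-]5[cH]1[cH]4[cH]3[cH]52)[O:1]C(C(C)(C)C)=[O:8]>>[Rh+2:2]<-1<-2<-3<-4<-5(<-[O:1]=C([OH:8])C(C)(C)C)([c:4]6c(-c7c([NH:3]C=O)c(nc([n:5]71)CC)NCc1ccc(OC)cc1)[o:6]cc6)<-[cH]1[cH]5[cH]4[cH]2[cH-]13`

In the drawing Rh2-C4 and H4-O8 form while C4-H4 breaks. The step is a carbon-hydrogen cleavage at rhodium in which a bound carboxylate takes the hydrogen. The ligands of Rh2 at the start include cyclopentadienyl and pivalate. Coordinates and energies rest on OrbMol v2, which is a neural network potential.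

Rh2 also holds N5, which belongs to a six-membered ring with a pair of nitrogens and an ethyl group on the carbon between them. The carbon next to N5 carries a furan ring, attached through the furan carbon that sits between O6 and C4. The following ring carbon has a formylamino group, with H3 on its nitrogen, and the one after that has an amino group bearing a methoxybenzyl group. In the end form, Rh2, N5, two carbons and C4 make up a five-membered ring, and the pivalate has become pivalic acid, held on the metal through O1 with the former H4 on O8.

The drawing leaves a few things open. How near is C4 to the metal before the step begins? How far has H4 travelled at the transition state? Does H3 get near O6 as the furan swings in? How high is the barrier?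

At the start C4 touches Rh2, though no bond is drawn. In the first minimum Rh2-C4 is 2.50 Å, at the transition state 2.19 Å, in the second minimum 2.02 Å.

Now the moving hydrogen. C4-H4 is 1.08 Å in the first minimum and 1.28 Å at the saddle. H4-O8 is 1.35 Å in the transition state and 0.98 Å in the second minimum. The angle C4-H4-O8 is 169° at the saddle point.

Next, the atoms that stay on the metal. Rh2-N5 moves from 2.09 Å through 2.11 Å at the transition state to 2.12 Å. Rh2-O1 runs from 2.03 Å in the first minimum to 2.07 Å in the transition structure and to 2.14 Å in the second minimum. At the saddle point the angle N5-Rh2-C4 is 79°, in the second minimum 78°. At the transition state the angle O1-Rh2-C4 comes to 98°.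

Then the far edge of the ligand, where H3 and O6 sit on neighbouring substituents. The distance H3···O6 is 2.5 Å in the transition state, against 3.1 Å in the first minimum and 2.3 Å in the second minimum.

On to the energies, caveats first. The complex carries a single positive charge overall, and no counterion was included. OrbMol v2 aims to copy ωB97M-V/def2-TZVPD; a small network trained at this level on like steps corrected the electronic energies. Electronic energies include no zero-point energy, while a hydrogen moves in this step. Gas-phase electronic energy is meant, measured from the starting minimum. The path crosses a saddle point 8.1 kcal/mol above the start. One starting conformer underlies the barrier. Opening the carboxylate chelate comes before this step and is not in the barrier. Counted from the start, the final form is 10.6 kcal/mol lower.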